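`[H]/[C-:7]=[O+:6]\[H].CNC(O)[CH2:2]C`

Bonds that change in this step: C2-H2 breaks, C7-H2 forms, C2-C7 forms. That, with C7-O6 going from double to single, is the whole bookkeeping for the insertion of `[H]/[C-:7]=[O+:6]\[H]` into a carbon-hydrogen bond of `CNC(O)[CH2:2]C`. C7 is drawn with a negative formal charge and a double bond to O6, which carries the positive charge and one hydrogen. C2 is the methylene carbon of the second molecule; it sits between a methyl group and the carbon that holds the hydroxyl group and the methylamino group. In the product `CNC(O)[CH:2](C)[CH2:7][OH:6]` C7 is bonded to C2, to the former H2 and to O6, and C7-O6 drops to a single bond, so the formal charges are gone. The full step is `[H]/[C-:7]=[O+:6]\[H].CNC(O)[CH2:2]C>>CNC(O)[CH:2](C)[CH2:7][OH:6]`.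

At the saddle point C2, H2 and C7 make up a three-membered ring of reacting atoms. O6 stands outside that ring, attached to C7.

Note to self on how the numbers are set up: the saddle point and the minima on both sides were optimised once, and every other level is a single point on those structures. For the energies, the level is B3LYP-D3(BJ)/def2-SVP in the gas phase and the energies are given in electronic energy, unless something else is named; a barrier is counted from the separated molecules.

How high is the barrier with the geometry's own level? The calculation finds a barrier in electronic energy above the separated molecules at B3LYP-D3(BJ)/def2-SVP in the gas phase that comes to 1.6 kcal/mol.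

What does the neighbouring level in the same basis set give? Here I have a barrier in electronic energy above the separated molecules at B3LYP/def2-SVP//B3LYP-D3(BJ)/def2-SVP in the gas phase that comes to 6.5 kcal/mol. As a shift, set against B3LYP-D3(BJ)/def2-SVP, B3LYP/def2-SVP//B3LYP-D3(BJ)/def2-SVP raises the barrier, counted from the separated molecules, by 4.9 kcal/mol, both in electronic energy in the gas phase.

Next question: what comes out of the two levels with the other basis set? Computed on the same structures is a barrier in electronic energy above the separated molecules at M06-2X/def2-TZVP//B3LYP-D3(BJ)/def2-SVP in the gas phase that comes to 10.6 kcal/mol. Written as a difference, set against B3LYP-D3(BJ)/def2-SVP, M06-2X/def2-TZVP//B3LYP-D3(BJ)/def2-SVP raises the barrier, counted from the separated molecules, by 9.0 kcal/mol, both in electronic energy in the gas phase.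

The remaining single point yields a barrier in electronic energy above the separated molecules at ωB97M-V/def2-TZVP//B3LYP-D3(BJ)/def2-SVP in the gas phase that comes to 11.6 kcal/mol. For the notebook margin: set against B3LYP-D3(BJ)/def2-SVP, ωB97M-V/def2-TZVP//B3LYP-D3(BJ)/def2-SVP raises the barrier, counted from the separated molecules, by 10.0 kcal/mol, both in electronic energy in the gas phase.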